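`CN(C)C(=O)[CH:2]=[N+:9]=[N-:3].C[C:5]1=[CH:1]C1`

On the left, C2 of the diazo compound `CN(C)C(=O)[CH:2]=[N+:9]=[N-:3]` bears one hydrogen and a dimethylamide group, attached through its carbonyl carbon. C2 is bonded to N9, which carries the formal positive charge, and N9 to the terminal N3, which carries the formal negative charge. In the partner `C[C:5]1=[CH:1]C1`, the double bond C1-C5 lies in a ring of three carbons: C5 bears a methyl group, C1 bears one hydrogen, and the third ring atom is a methylene carbon. On the right stands `CN(C)C(=O)[C@@H:2]1[N:9]=[N:3][C@@:5]2(C)C[C@@H:1]12`. As drawn, from left to right, this step is a 1,3-dipolar cycloaddition of a diazo compound to an alkene. Two bonds are new on the product side: C2-C1 joins the diazo carbon to the alkene carbon with the hydrogen, and N3-C5 joins the terminal nitrogen to the alkene carbon with the methyl group. C2-N9 drops to a single bond, and C1-C5 drops to a single bond. The product carries no formal charges. Its new ring has five atoms, C2, N9, N3, C5 and C1, with a double bond between the two nitrogens, and it shares C1-C5 with the three-membered ring. The product is drawn with a defined configuration at C2, C1 and C5. A reaction energy is the difference between the separate, relaxed molecules of the two sides; electronic energies in the gas phase are used throughout; the geometries come from B3LYP-D3(BJ)/def2-SVP and stay the same at both levels. The reaction energy of this step is -54.5 kcal/mol at M06-2X/def2-TZVP, -59.7 kcal/mol at ωB97M-V/def2-TZVP; that is a shift of -5.2 kcal/mol. Over 719 counted steps of this class, the same change of level shifts the reaction energy by -4.3 kcal/mol in the median, by -4.9 kcal/mol to -3.6 kcal/mol in eight of ten; this step is among those counted and lies under that span. On a further step of the class, the reaction energy at ωB97M-V/def2-TZVP is estimated as the one at M06-2X/def2-TZVP less 4.3 kcal/mol, usually to within 0.7 kcal/mol (how far the span above reaches from its median); the margin tells how well the one level can stand in for the other in this class, not how accurate either is. On this step: -54.5 kcal/mol less 4.3 kcal/mol gives -58.8 kcal/mol; at ωB97M-V/def2-TZVP the calculation gives -59.7 kcal/mol; 0.9 kcal/mol apart, outside the margin.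

How often such an estimate holds was counted on some computed cases of the class; for further cases it may hold less often.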